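The question is what barrier the step `C[C:7]1=[CH:3][C:9]1(C)[CH:4](C)[CH3:2]>>C[C:7]1=[C:9](C)[CH2:3]1.C[CH:4]=[CH2:2]` has at two levels of theory, and what that gives for a next step of its class. In this step a carbon-hydrogen bond forms, a carbon-carbon bond breaks, a carbon-hydrogen bond breaks, two carbon-carbon single bonds become double bonds and a carbon-carbon double bond becomes a single bond; the steps of its class, steps that start from one molecule, taken from two public data sets and computed anew, all share this pattern of bonds between the same elements. In the steps of one class the same bonds change and the same ones share an atom; the members have at most 10 non-hydrogen atoms.

C3-H2 has to be made, and C2-H2 and C4-C9 have to be broken. The reactant is a single molecule, a cyclopropene with C7, C3 and C9 as its three ring atoms. The ring double bond lies between C7 and C3. C7 carries a methyl group, C3 carries one hydrogen, and C9, the saturated ring atom, carries a methyl group and an isopropyl group attached through C4. C4 bears one hydrogen, a methyl group and C2, and C2 is a methyl carbon with H2 among its three hydrogens. C2 and C3 are not bonded to each other: the chain between them in the drawing runs through C4 and C9. C4-C9 breaks and C2-H2 is lost, which detaches the isopropyl group from the ring, and C4-C2 rises to a double bond. In the ring, C7-C9 rises to a double bond and C7-C3 drops to a single bond. The products are propene and a new cyclopropene, whose double bond joins the two methyl-bearing carbons and whose C3 is now a methylene group holding the former H2.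

On geometries from B3LYP-D3(BJ)/def2-SVP throughout: electronic energies in the gas phase, with barriers from the minimum at the reactant end of the path. +1.4 kcal/mol: by so much this step's barrier moves from M06-2X/def2-TZVP, 61.0 kcal/mol, to ωB97M-V/def2-TZVP, 62.4 kcal/mol. The 50 steps of its class computed alike show +1.3 kcal/mol in the median for that change, eight of ten between -0.1 kcal/mol and +2.0 kcal/mol: this step lies inside that span. The class moves by +1.3 kcal/mol in the median, by less than its allowance; on a single step the median may help or not; for a next step of this class computed alike, add the class's median to its barrier at M06-2X/def2-TZVP and allow 1.4 kcal/mol either way for the barrier at ωB97M-V/def2-TZVP: in the class itself that held for eight of ten or more of the steps. 1.4 kcal/mol is this step's miss with nothing added, 0.1 kcal/mol its miss with the median added (61.0 kcal/mol gives 62.3 kcal/mol, against 62.4 kcal/mol at ωB97M-V/def2-TZVP); the second is within the allowance. The 50 steps counted include this step.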